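The first thought on seeing the structures concerns the change as drawn: `COc1cc[n:4]cc1.COC(=O)[CH2:1][Cl:6]>>COC(=O)[CH2:1][n+:4]1ccc(OC)cc1.[Cl-:6]`. The step drawn here, read from left to right, is a Menshutkin-type alkylation of an azine at nitrogen by an alkyl halide. Partner A is `COc1cc[n:4]cc1`, which bears N4, and partner B is `COC(=O)[CH2:1][Cl:6]`, which bears C1 and Cl6. Partner A carries its methoxy group on the ring carbon para to N4. Partner B has C1 as a methylene carbon between the ester group and Cl6. In the step N4-C1 forms and C1-Cl6 breaks. On the right of the arrow N4 bears a formal positive charge and Cl6 stands alone as chloride.

The forecaster pictured N4 attacking C1 from the side opposite Cl6. The forecaster argued that two neutral molecules giving a cation and an anion should separate charge, and that the polar continuum should favour the transition state over the separated molecules. It reasoned that this should lower the barrier. The forecaster thought that the carbonyl system of the ester group should spread the partial negative charge on C1. The methoxy group should make the nitrogen lone pair more nucleophilic, and it should stabilise the positive charge developing on the ring. The forecaster inferred a single figure for the barrier from these effects. For the geometry the forecaster assumed that the entering and leaving atoms should carry comparable charge at the saddle point. The forecaster reasoned that both partial bonds should be extended by similar fractions, and that the charge separation should be only partly developed. It guessed one length for each of the two bonds. The forecaster concluded that the transition state should be central.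

The geometries come next, beginning with the bond to chlorine. The calculation has C1-Cl6 measuring 1.82 Å at the reactant end of the path and then C1-Cl6 measuring 2.24 Å at the transition state. The forecast of 2.35 Å for C1-Cl6 is 0.11 Å longer than the calculated value and counts as a hit. The bond to nitrogen appears in the optimised saddle structure with N4-C1 measuring 2.14 Å. The forecast of 2.05 Å for N4-C1 is 0.09 Å shorter than the calculated value and counts as a hit. The path closes with N4-C1 measuring 1.47 Å at the product end of the path.

How high is the pass between the two ends? Unless something else is named, an energy here is an electronic energy at ωB97M-V/def2-TZVP on geometries from B3LYP-D3(BJ)/ma-def2-SVP (with p functions on hydrogen) in a conductor-like polarizable continuum model of acetonitrile, and a barrier is counted from the separated molecules; the geometries were optimised in that medium too. The calculation puts the step at a barrier of 15.4 kcal/mol in electronic energy above the separated molecules at ωB97M-V/def2-TZVP//B3LYP-D3(BJ)/ma-def2-SVP (with p functions on hydrogen) in a conductor-like polarizable continuum model of acetonitrile. The blind forecast of 20.0 kcal/mol for the barrier in electronic energy above the separated molecules at ωB97M-V/def2-TZVP//B3LYP-D3(BJ)/ma-def2-SVP (with p functions on hydrogen) in a conductor-like polarizable continuum model of acetonitrile lies 4.6 kcal/mol over the calculated value. For the overall step there is a reaction energy in electronic energy between the separate, relaxed molecules of the two sides at ωB97M-V/def2-TZVP//B3LYP-D3(BJ)/ma-def2-SVP (with p functions on hydrogen) in a conductor-like polarizable continuum model of acetonitrile that comes to -14.6 kcal/mol.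

What remains is the movement of electrons and the progress of the bonds. Bond orders are Wiberg bond orders in the IAO basis and charges are IAO charges, at B3LYP-D3(BJ)/ma-def2-SVP (with p functions on hydrogen). Among the frontier orbitals, the gap from the HOMO of partner B to the LUMO of partner A at B3LYP-D3(BJ)/ma-def2-SVP (with p functions on hydrogen), 7.3 eV, is larger than the gap from the HOMO of partner A to the LUMO of partner B at B3LYP-D3(BJ)/ma-def2-SVP (with p functions on hydrogen), 6.5 eV. Between the two molecules, partner A has given up 0.30 e of charge at the transition state, and partner B has taken up 0.30 e of charge at the transition state. The leaving atom appears as Cl6 with a charge of -0.13 e at the reactant end of the path and then as Cl6 with a charge of -0.54 e at the transition state. The attacking nitrogen shows N4 with a charge of -0.35 e at the reactant end of the path and then N4 with a charge of -0.20 e at the transition state. The entering and leaving atoms thus differ more in charge at the saddle point than the forecaster assumed, with Cl6 the more negative. The carbon between them shows C1 with a charge of -0.25 e at the reactant end of the path and then C1 with a charge of -0.14 e at the transition state.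

The optimised saddle structure has an N4-C1 bond order of 0.31 and a C1-Cl6 bond order of 0.52. N4-C1 has covered 32% of the way to its product bond order, and C1-Cl6 has covered 47% of the way to its product bond order. The two forming and breaking bonds have made 40% of their change in bond order on average. Setting the two bonds side by side, C1-Cl6 is further along than N4-C1 at the transition state. As for the shape of the path, along the path the bonds change in one stage. Concerning the position of the saddle point, the blind forecast that the transition state would be central does not hold: the transition state is early.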